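Look with me at what sits on the reacting atoms in `C=[C:1]1[O:8][C:4](=O)[C@@:9]1(C)C(=O)N(C)C>>C=[C:1]=[C:9](C)C(=O)N(C)C.O=[C:4]=[O:8]`. You find a methyl group and a dimethylamide group on C9, which also carries the stereocentre of the molecule. Next to it stands C1, bearing the exocyclic methylene, and C4, a carbonyl carbon between C9 and O8. As drawn, from left to right, this step is a loss of carbon dioxide from a 4-alkylidene beta-lactone to an allene. What holds the molecule's ring? It has four atoms, C1, O8, C4 and C9. Which bonds have to go? C9-C4 breaks and O8-C1 breaks, and you can see that these two stand on opposite sides of the ring. What is new on the right of the arrow? C9-C1 rises to a double bond, and C1 now stands between two double bonds, one to the methylene carbon and one to C9. C4-O8 rises to a double bond as well, and C4 now bears two doubly bonded oxygens, which makes it the carbon of carbon dioxide. Barriers from the reactant at its lowest located minimum, in electronic energy, in the gas phase, on geometries optimised at B3LYP-D3(BJ)/def2-SVP. -1.0 kcal/mol: by so much this step's barrier moves from M06-2X/def2-TZVP, 51.7 kcal/mol, to ωB97M-V/def2-TZVP, 50.7 kcal/mol. Of its class 60 steps are computed alike: for them that move has a median of -1.1 kcal/mol, and eight of ten lie between -1.4 kcal/mol and -0.7 kcal/mol: this step lies inside that span. Take the barrier at M06-2X/def2-TZVP of a next step computed alike and add the median of its class; the barrier at ωB97M-V/def2-TZVP should lie within 0.4 kcal/mol of that: it held in eight of ten or more of these steps. Taken as it is, this step's barrier at M06-2X/def2-TZVP misses the one at ωB97M-V/def2-TZVP by 1.0 kcal/mol; once the median is added the distance is 0.1 kcal/mol (the sum: 50.6 kcal/mol): within the allowance. This step is one of the 60 steps counted.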